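`c1ccc([C@H:9]([F:4])[CH2:8][SiH3:7])nc1>>[F:4][SiH3:7].c1ccc([CH:9]=[CH2:8])nc1`

`N#Cc1cccc([C@@H:9]([F:4])[CH2:8][SiH3:7])c1>>N#Cc1cccc([CH:9]=[CH2:8])c1.[F:4][SiH3:7]`

Read from left to right, both reactions drawn here are of one class: each is a four-centre beta-elimination of a 2-substituted ethylsilane.

The single change between the two structures is the group on C9: the 2-pyridyl member has a pyridine ring joined to C9 through the ring carbon next to the ring nitrogen, and the 3-cyanophenyl member has a benzene ring joined to C9, with a cyano group at the meta position. Each reactant is built on a two-carbon chain. C8 is a methylene carbon bonded to the silyl silicon Si7, and C9, a stereocentre, bears one hydrogen, the fluorine F4 and the ring. In both reactions Si7-F4 forms, Si7-C8 and C9-F4 break, and C8-C9 rises to a double bond. The changed group sits directly on C9, an atom that loses its bond to F4. Within that group, the ring nitrogen of the 2-pyridyl member stands two bonds from C9, and the cyano group of the 3-cyanophenyl member stands further off, on a ring carbon three bonds from C9. Each reaction gives fluorosilane, which holds Si7 and F4, and an alkene: a vinylpyridine from the 2-pyridyl member and a cyano-substituted styrene from the 3-cyanophenyl member.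

At 1.0 kcal/mol or less a gap counts as too close to call; all barriers here come from one level, B3LYP-D3(BJ)/def2-SVP, in the gas phase; each structure is optimised at B3LYP-D3(BJ)/def2-SVP, and the harmonic frequencies are computed on it at the same level; either member's barrier starts from the reactant at its lowest located minimum; for the free energies every molecule counts as an ideal gas at 1 atm and 298.15 K.

The 2-pyridyl member's barrier stands at 34.8 kcal/mol and the 3-cyanophenyl member's at 33.1 kcal/mol in electronic energy; the 3-cyanophenyl member's is the lower by 1.7 kcal/mol.

In free energy, the 2-pyridyl member has a barrier of 32.8 kcal/mol and the 3-cyanophenyl member one of 31.8 kcal/mol: 1.0 kcal/mol apart, and so too close to call.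

The change from electronic energy to free energy moves the 2-pyridyl member's barrier by -2.0 kcal/mol and the 3-cyanophenyl member's by -1.3 kcal/mol; the gap between the two, counted as the 3-cyanophenyl member's barrier less the 2-pyridyl member's, changes from -1.7 kcal/mol to -1.0 kcal/mol, by 0.7 kcal/mol.

Across 174 counted pairs of 131 reactions in this class, 1.3 kcal/mol is the median size of a barrier's move and 0.6 kcal/mol that of a gap's; eight of ten gaps move by 1.2 kcal/mol or less; counted over the 141 pairs whose gap is called in electronic energy: the same order in free energy in 125, the other order in none, too close to call in 16; the count holds this pair too.

With a further pair of the class in view, carry the gap over from electronic energy to free energy unchanged and allow 1.2 kcal/mol, which covers eight cases of ten; a single barrier is another matter: its median move, 1.3 kcal/mol, is at least twice the gap's, 0.6 kcal/mol; these numbers leave aside how near the harmonic treatment comes to the truth.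

For this pair the gap's move is 0.7 kcal/mol: within the 1.2 kcal/mol of eight in ten; the pair's order, called in electronic energy, comes too close to call in free energy.

How often such an estimate holds was counted on some computed cases of the class; for further cases it may hold less often.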